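`c1ccc([C:4]#[N+:7][CH2-:6])cc1.FC(F)(F)C[C:8]#[CH:9]>>FC(F)(F)C[C:8]1=[CH:9][C:4](c2ccccc2)=[N:7][CH2:6]1`

`c1ccc([C:4]#[N+:7][CH2-:6])cc1.COC(=O)OC[C:8]#[CH:9]>>COC(=O)OC[C:8]1=[CH:9][C:4](c2ccccc2)=[N:7][CH2:6]1`

Read from left to right, both reactions drawn here are of one class: each is a 1,3-dipolar cycloaddition of a nitrile ylide to an alkyne.

The single change between the two structures lies in the alkyne: the trifluoromethyl member carries a trifluoromethyl group where the methoxycarbonyloxy member carries a methoxycarbonyloxy group, bound through its ether oxygen. Everything else in the drawings is shared. The dipole in both is the same nitrile ylide: C4 bears a phenyl ring and is triply bonded to the positively charged N7, and N7 is bonded to C6, a methylene end with a formal negative charge. The other partner in both is a terminal alkyne: C9 bears a hydrogen, and C8 bears a methylene carbon. The changed group is attached to that methylene carbon. It stands on none of the reacting atoms: one carbon separates it from C8. In each reaction two bonds form, C4-C9 and C6-C8, and no bond breaks. C9-C8 drops from a triple bond to a double bond. The triple bond of the dipole is drawn as a double bond in each product. Each product is a five-membered ring of C4, N7, C6, C8 and C9, with one nitrogen and four carbons. In that ring C4 bears the phenyl ring and is double-bonded to N7, C6 is a methylene group, and C8 bears the methylene carbon with the changed group.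

The zero of both barriers is the separated molecules; the numbers compared are barriers at B3LYP-D3(BJ)/def2-SVP in the gas phase; both kinds of energy rest on the geometries computed at B3LYP-D3(BJ)/def2-SVP, and the harmonic frequencies are computed there too; a gap is called only where it is larger than 1.0 kcal/mol; for the free energies every molecule counts as an ideal gas at 1 atm and 298.15 K; at the saddle point the two molecules move as one: of two molecules' translation and rotation only one molecule's is left, and the free energy counts that loss where the electronic energy does not.

In electronic energy the calculation gives 4.6 kcal/mol for the trifluoromethyl member and 2.9 kcal/mol for the methoxycarbonyloxy member; between the two lies a gap of 1.7 kcal/mol, the methoxycarbonyloxy member being the lower.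

In free energy the barrier is 16.7 kcal/mol for the trifluoromethyl member and 15.2 kcal/mol for the methoxycarbonyloxy member; the gap is 1.5 kcal/mol, and the lower barrier is the methoxycarbonyloxy member's.

From electronic energy to free energy the trifluoromethyl member's barrier moves by +12.1 kcal/mol and the methoxycarbonyloxy member's by +12.3 kcal/mol; with its sign, as the methoxycarbonyloxy member's barrier less the trifluoromethyl member's, the gap reads -1.7 kcal/mol and then -1.5 kcal/mol: a move of 0.2 kcal/mol.

Among 136 counted pairs that 153 reactions of the class form, 12.6 kcal/mol is the median size of a barrier's move and 0.5 kcal/mol that of a gap's; eight of ten gaps move by 1.1 kcal/mol or less; counted over the 99 pairs whose gap is called in electronic energy: the same order in free energy in 86, the other order in 1, too close to call in 12; the count takes in this pair too.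

If a further pair of this class is in question, carry the gap over from electronic energy to free energy unchanged and allow 1.1 kcal/mol, which covers eight cases of ten; against a gap's 0.5 kcal/mol, a barrier's own median move is 12.6 kcal/mol: twice as much or more; these numbers are on the change of the kind of energy alone, not on how true the harmonic treatment is.

For this pair the gap's move is 0.2 kcal/mol: within the 1.1 kcal/mol that covers eight cases of ten; and the order stands: the lower barrier is the methoxycarbonyloxy member's in electronic energy and in free energy.

How often such an estimate holds was counted on some computed cases of the class; for further cases it may hold less often.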